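How far along its path does the saddle point of this step lie, how does that go with the reaction energy, and does this step go with its class?

At the reactant end of the path, before any bond has started to change, stand the two molecules on the left of this reaction: `[CH:1]#[N+:5][CH2-:9].COC(=O)OC[C:6]#[CH:8]>>COC(=O)OC[C:6]1=[CH:8][CH:1]=[N:5][CH2:9]1`. As drawn, from left to right, this step is a 1,3-dipolar cycloaddition of a nitrile ylide to an alkyne.

The ylide is a chain of three heavy atoms, and N5 stands in the middle of it with the formal positive charge. C1 at one end bears one hydrogen and is joined to the nitrogen by a triple bond. C9 at the other end is a methylene carbon with the formal negative charge, joined to the nitrogen by a single bond. The alkyne has its triple bond between C6 and C8. C8 is the terminal carbon and bears one hydrogen. C6 is the inner carbon and bears a methylene group, and that methylene carries a methyl carbonate group through oxygen. Apart from hydrogen, nothing sits on C1, C9 or C8, and the carbonate stands one methylene away from C6.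

Reading the labels across the arrow gives the bonds that must form. C1-C8 forms, joining the hydrogen-bearing end of the ylide to the terminal carbon of the alkyne. C9-C6 forms, joining the methylene end of the ylide to the inner carbon with the side chain. Two bonds form, and none breaks. C8-C6 drops to a double bond. The triple bond at the nitrogen gives way to a carbon-nitrogen double bond, and the product carries no formal charge.

The product is a five-membered ring with one nitrogen in it. Going round it from N5, the atoms run C1, C8, C6, C9 and back to N5. C1 and C8 each keep their one hydrogen, C9 keeps its two, and C6 keeps its side chain, which passes through the step unchanged as drawn.

How far a bond has come means the share that it has made of its change in Wiberg bond order between the path's two ends; energies are electronic, at B3LYP-D3(BJ)/def2-SVP, in the gas phase, counted from the complex of the two partners. 11.5 kcal/mol is the barrier, -87.9 kcal/mol the reaction energy. The saddle point has C1-C8 at 2.40 Å (bond order 0.23) and C9-C6 at 2.54 Å (bond order 0.18). 19%: so far, on the mean, the two forming bonds have come at the saddle point; over 207 steps of the class, computed alike, the median is 19%, and the middle eight tenths run from 16% to 20%: this step lies at that median. These steps split at their median reaction energy, -86.8 kcal/mol: the more downhill half has its saddle points at a median of 18%, the other half at 19%: within a point of each other: in this class the two halves do not part; this step is of the more downhill half. From class to class: of the 167 classes computed alike, the third whose median reaction energies are the most downhill (-107.9 kcal/mol to -35.0 kcal/mol) has its classes' saddle points at a median of 26%, the middle third 39%, the third at the uphill end (-7.8 kcal/mol to +38.4 kcal/mol) 51%; this step's class, at -86.8 kcal/mol, is of the first third; for related steps textbooks know this direction, the more downhill the earlier the saddle point, as the Hammond postulate. In this step's class the bonds have come within 3 points of the class's median in eight of ten or more of the steps: so much to allow for on a next step of the class.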